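`Clc1ccc([C@@H:2]2[CH:6]=[CH:7][O:4]2)cc1>>Clc1ccc(/[CH:2]=[CH:6]/[CH:7]=[O:4])cc1`

`C[Si](C)(C)[C@H:2]1[CH:6]=[CH:7][O:4]1>>C[Si](C)(C)/[CH:2]=[CH:6]/[CH:7]=[O:4]`

The two reactions drawn here belong to one class: read from left to right, each is a four-electron ring opening of a 2H-oxete.

What stays the same in the 4-chlorophenyl member and the trimethylsilyl member is the reacting core. Each reactant is a four-membered ring of three carbons and one oxygen, with one double bond in the ring and one substituent on its saturated carbon. In this ring, C2 is bonded to O4 and C6, and C7 is bonded to C6 by a double bond and to O4 by a single bond. In both reactions, O4-C2 breaks and the ring opens. No bond forms between atoms that were previously unconnected. The drawn orders of the other ring bonds change in the same step: C7-C6 drops to a single bond, C6-C2 rises to a double bond, and O4-C7 rises to a double bond. The one group that is changed stands directly on C2, an atom of the breaking bond. It is a 4-chlorophenyl ring, bonded through the carbon opposite the chlorine, in the 4-chlorophenyl member, and a trimethylsilyl group, bonded through silicon, in the trimethylsilyl member. Each product is an open chain with an aldehyde at C7, the changed group on C2 at the other end, and a trans carbon-carbon double bond between them.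

A barrier means, for both members, the height above the reactant at its lowest located minimum; electronic energy and the gas phase apply to every barrier here; which barrier is the lower is said only for gaps over 1.0 kcal/mol; the geometries come from B3LYP-D3(BJ)/def2-SVP for both levels. At B3LYP-D3(BJ)/def2-SVP one finds a barrier of 16.3 kcal/mol for the 4-chlorophenyl member and of 25.4 kcal/mol for the trimethylsilyl member; the gap is 9.1 kcal/mol, and the lower barrier is the 4-chlorophenyl member's. At ωB97M-V/def2-TZVP the barrier is 20.8 kcal/mol for the 4-chlorophenyl member and 28.3 kcal/mol for the trimethylsilyl member: the 4-chlorophenyl member has the lower barrier, by 7.5 kcal/mol. Going from B3LYP-D3(BJ)/def2-SVP to ωB97M-V/def2-TZVP, the barrier of the 4-chlorophenyl member moves by +4.5 kcal/mol, that of the trimethylsilyl member by +2.9 kcal/mol; the gap between the two, counted as the trimethylsilyl member's barrier less the 4-chlorophenyl member's, changes from +9.1 kcal/mol to +7.5 kcal/mol, by 1.6 kcal/mol. Over 368 counted pairs, made of 264 reactions of this class, 3.5 kcal/mol is the median size of a barrier's move and 0.3 kcal/mol that of a gap's; eight of ten gaps move by 1.5 kcal/mol or less; among the 296 pairs with a called gap at B3LYP-D3(BJ)/def2-SVP the order is the same at ωB97M-V/def2-TZVP for 279, the other way round for none and too close to call for 17; this pair is one of those counted. Where a further pair of the class comes in, what the gap is at B3LYP-D3(BJ)/def2-SVP serves as the estimate at ωB97M-V/def2-TZVP, and eight of ten stay within 1.5 kcal/mol of that; a barrier by itself moves by 3.5 kcal/mol in the median, at least twice as far as a gap (0.3 kcal/mol); how true either level is lies outside these numbers. This pair's own move of the gap, 1.6 kcal/mol, lies beyond the 1.5 kcal/mol that covers eight cases of ten; the order of the two holds, with the 4-chlorophenyl member the lower at B3LYP-D3(BJ)/def2-SVP as at ωB97M-V/def2-TZVP.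

How often such an estimate holds was counted on some computed cases of the class; for further cases it may hold less often.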